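Look at what sits on the reacting atoms of `CC(C)O[C:4](=[CH2:1])[CH2:7][O:6][C:8](C(F)(F)F)=[NH:3]>>CC(C)O[C:4]([CH2:1][NH:3][C:8](C(F)(F)F)=[O:6])=[CH2:7]`. C8 carries the trifluoromethyl group, is double-bonded to N3 and is single-bonded to O6. O6 is joined to C7, a methylene carbon, and C7 is joined to C4. C4 carries the isopropoxy group through its oxygen and is double-bonded to C1, a methylene end. The step drawn here, read from left to right, is a [3,3]-sigmatropic rearrangement of an allylic imidate to an amide (the Overman type).

Can you see which bonds have to change? N3-C1 forms and O6-C7 breaks. C4-C7 rises to a double bond and C4-C1 drops to a single bond. C8-O6 rises to a double bond and N3-C8 drops to a single bond.

What would you forecast from those two groups alone? The forecaster reasoned that the trifluoromethyl group on C8 would withdraw electrons and weaken O6-C7. The forecaster expected the isopropoxy group on C4 to stabilise partial positive character that it mistakenly took to be building at C4 and C7; in an allyl unit such charge builds at the ends, here C1 and C7, and does not spread by resonance onto the middle carbon or into a group there. It concluded that O6-C7 should loosen ahead of the tightening of N3-C1. It pictured a single concerted stage with no intermediate. The forecaster judged that a strongly downhill conversion would pull the transition state toward the reactant side and make it early. It reasoned that the two groups should lower the barrier against an unsubstituted allyl imidate.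

Now you can turn to the calculation. From here on, the setting, unless another is named: electronic energy, B3LYP-D3(BJ)/def2-SVP, the gas phase, with a barrier measured from the minimum at the reactant end of the path. The path computed for this step runs through the chair saddle point. By bond order is meant the Wiberg bond order in the IAO basis, by charge the IAO charge.

Keep your eye on N3-C1 and O6-C7: 2% into the stretch of the path in which the bonds change, the electronic energy at B3LYP-D3(BJ)/def2-SVP in the gas phase stands at 16.8 kcal/mol above the minimum at the reactant end of the path; N3-C1 is 2.61 Å long (bond order 0.04), O6-C7 is 1.51 Å long (0.85).

Where does the transition state lie? The transition state is reached at 45% of the stretch of the path in which the bonds change. The blind forecast that the transition state would be early does not hold: judged by how far the bond changes have come at the transition state, 48% on average (under 40% early, over 60% late), the transition state is central; the per cent of the stretch says where it lies on the way, which is another measure.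

How high is the climb? The calculation gives a barrier of 40.7 kcal/mol at ωB97M-V/def2-TZVP//B3LYP-D3(BJ)/def2-SVP in the gas phase, in electronic energy, above the minimum at the reactant end of the path. Beside that stands a barrier of 34.7 kcal/mol at B3LYP-D3(BJ)/def2-SVP in the gas phase, in electronic energy, above the minimum at the reactant end of the path. The blind forecast of 24.0 kcal/mol for the barrier in electronic energy above the minimum at the reactant end of the path at B3LYP-D3(BJ)/def2-SVP in the gas phase was 10.7 kcal/mol too low.

Which of the two drawn bonds moves sooner? The blind forecast that O6-C7 would change before N3-C1 along the path holds: along the path O6-C7 changes before N3-C1. Bond by bond, O6-C7 is half changed at 36% of the stretch of the path in which the bonds change, and N3-C1 is half changed at 58% of that stretch. As for the course of the path, the blind forecast that the path would run in one stage holds: along the path the bonds change in one stage.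

Look once more at N3-C1 and O6-C7: 97% into the stretch of the path in which the bonds change, the electronic energy at B3LYP-D3(BJ)/def2-SVP in the gas phase stands at 9.2 kcal/mol above the minimum at the reactant end of the path; N3-C1 is 1.53 Å long (bond order 0.91), O6-C7 is 2.52 Å long (0.03). At 97% of that stretch the path is not yet at its end: the energy there lies 26.1 kcal/mol above the minimum at the product end of the path. The whole step has a -16.9 kcal/mol reaction energy at B3LYP-D3(BJ)/def2-SVP in the gas phase, in electronic energy, between the minima at the two ends of the path.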